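The case is the addition of `C#[N+][CH2-]` to `C=C(C)C(C)=O`, written with labels as `[CH:5]#[N+:1][CH2-:9].CC(=O)[C:4](C)=[CH2:3]>>CC(=O)[C@:4]1(C)[CH2:9][N:1]=[CH:5][CH2:3]1`. Read from the drawn structures, the first molecule is a chain of three heavy atoms: C5, which carries one hydrogen, is triply bonded to N1, which bears the formal positive charge, and N1 is joined to the methylene carbon C9, which bears the formal negative charge. In the second molecule, C3 is an unsubstituted methylene end, and C4 carries a methyl group and an acetyl group. The carbonyl carbon is thus directly attached to a reacting atom, and C4 has no hydrogen of its own.

The product `CC(=O)[C@@:4]1(C)[CH2:3][CH:5]=[N:1][CH2:9]1` is a five-membered ring. To reach it, C5-C3 forms and C9-C4 forms, and C3-C4 drops to a single bond. C4 ends as a carbon with four carbon neighbours, and C5 keeps a double bond to N1. The saddle point located for this step has the acetyl carbonyl group s-trans to the reacting C3-C4 double bond.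

What remains open is a matter of height and of bookkeeping. How high does this saddle point lie above the two molecules? And does one number answer that question, or does the answer move with the method used to evaluate the same geometries?

A convention is needed at this point: barriers are counted from the separated molecules; unless something else is named they are given in electronic energy, in the gas phase, at ωB97M-V/def2-TZVP//B3LYP-D3(BJ)/def2-SVP. Under that convention the saddle point has a barrier in electronic energy above the separated molecules at ωB97M-V/def2-TZVP//B3LYP-D3(BJ)/def2-SVP in the gas phase that comes to 3.0 kcal/mol.

The remaining values come from the same structures: keeping the structures of the saddle point and of the minima on both sides as B3LYP-D3(BJ)/def2-SVP gave them, the barrier in electronic energy above the separated molecules in the gas phase is -0.2 kcal/mol at B3LYP-D3(BJ)/def2-SVP, -1.4 kcal/mol at B3LYP-D3(BJ)/6-31G(d), 0.2 kcal/mol at M06-2X/6-31G(d), -0.1 kcal/mol at PBE0-D3(BJ)/def2-TZVP and 3.0 kcal/mol at ωB97M-V/def2-TZVP. Each can then be set against the level that supplied the geometry. In the first case, going from B3LYP-D3(BJ)/def2-SVP to B3LYP-D3(BJ)/6-31G(d)//B3LYP-D3(BJ)/def2-SVP, in electronic energy in the gas phase, lowers the barrier, counted from the separated molecules, by 1.2 kcal/mol. With the other functional in that basis, going from B3LYP-D3(BJ)/def2-SVP to M06-2X/6-31G(d)//B3LYP-D3(BJ)/def2-SVP, in electronic energy in the gas phase, moves the barrier, counted from the separated molecules, by 0.5 kcal/mol, which counts as about the same. Finally, going from B3LYP-D3(BJ)/def2-SVP to PBE0-D3(BJ)/def2-TZVP//B3LYP-D3(BJ)/def2-SVP, in electronic energy in the gas phase, moves the barrier, counted from the separated molecules, by 0.1 kcal/mol, which counts as about the same.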